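Notes to self on a pair of allyl ethers that differ in one group. As drawn, the two starting molecules are `[CH2:5]=[CH:7][CH2:6][O:2][C:4](=[CH2:9])c1ccc(C)cc1` and `[CH2:5]=[CH:7][CH2:6][O:2][C:4](=[CH2:9])Oc1ccccc1`. Both carry the same allyl chain: O2 holds C6, C6 holds C7, and C7 is double-bonded to C5. O2 also sits on C4, and C4 is double-bonded to the methylene end C9. The varied group sits on C4 itself, a reacting atom: a 4-methylphenyl group tied through a ring carbon in one member, a phenoxy group tied through its oxygen in the other. That puts it right next to O2 and C9.

Reading the bonds off the two sides: C9-C5 forms and O2-C6 breaks. C4-O2 rises to a double bond, C9-C4 drops to a single bond, C6-C7 rises to a double bond and C7-C5 drops to a single bond. The products are the ketone `[CH2:6]=[CH:7][CH2:5][CH2:9][C:4](=[O:2])c1ccc(C)cc1` and the ester `[CH2:6]=[CH:7][CH2:5][CH2:9][C:4](=[O:2])Oc1ccccc1`. At the transition state O2, C4, C9, C5, C7 and C6 form a ring of six atoms, a boat in both members.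

The forecaster reasoned that O2-C6 would be breaking at the transition state and that C4 would carry a partial positive charge. The forecaster reasoned that the phenoxy oxygen should push its lone pair into that centre. It thought a carbon-based aryl group would be a weaker donor at the same position. It judged that the reactant with two oxygens on C4 would be stabilised too and that the transition state would gain more. The forecaster expected the phenoxy member to have the lower barrier and guessed how large the gap would be.

For the energies, energies are given in electronic energy at ωB97M-V/def2-TZVP//B3LYP-D3(BJ)/def2-SVP in the gas phase, unless something else is named, and a barrier is counted from the reactant at its lowest located minimum. The blind forecast that the phenoxy member would have the lower barrier holds: the barrier in electronic energy above the reactant at its lowest located minimum at ωB97M-V/def2-TZVP//B3LYP-D3(BJ)/def2-SVP in the gas phase for the phenoxy member, 27.8 kcal/mol, is lower than that for the 4-methylphenyl member, 34.2 kcal/mol. In the calculation, the barrier in electronic energy above the reactant at its lowest located minimum at ωB97M-V/def2-TZVP//B3LYP-D3(BJ)/def2-SVP in the gas phase of the phenoxy member lies 6.4 kcal/mol below that of the 4-methylphenyl member. As to the size of that gap, the blind forecast of 3.0 kcal/mol for the gap by which the phenoxy member would lie below the other, both barriers taken in electronic energy above the reactant at its lowest located minimum at ωB97M-V/def2-TZVP//B3LYP-D3(BJ)/def2-SVP in the gas phase, came out 3.4 kcal/mol too small.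

Now the two transition states. Bond orders are Wiberg bond orders in the IAO basis and charges are IAO charges, at B3LYP-D3(BJ)/def2-SVP. C9 is bonded to C4, the carbon with the varied group, and the forming bond starts there. At that bond, C9-C5 at the transition state of the phenoxy member, 2.55 Å, is longer than that bond at the transition state of the 4-methylphenyl member, 2.39 Å. C9 also carries charge: the charge on C9 at the transition state of the phenoxy member, -0.37 e, is more negative than that at the transition state of the 4-methylphenyl member, -0.33 e. For the breaking bond and the charges around it, the two members are about the same in the O2-C6 distance, the charge on O2, the charge on C6 and the charge on C5, all at the transition state.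

Within each member, how evenly do the two bonds change? Here at the transition state of the 4-methylphenyl member, C9-C5 is less advanced than O2-C6, and at the transition state of the phenoxy member, C9-C5 is less advanced than O2-C6. Along the path, the transition state of the 4-methylphenyl member is central, and the transition state of the phenoxy member is early. At the end of the step, the reaction energy in electronic energy between the separate, relaxed molecules of the two sides at ωB97M-V/def2-TZVP//B3LYP-D3(BJ)/def2-SVP in the gas phase for the phenoxy member, -33.5 kcal/mol, is lower than that for the 4-methylphenyl member, -21.3 kcal/mol.

Does the C9-C5 distance at the transition state go along with the barrier here?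

In this pair the lower barrier in electronic energy above the reactant at its lowest located minimum at ωB97M-V/def2-TZVP//B3LYP-D3(BJ)/def2-SVP in the gas phase goes with the longer C9-C5 distance at the transition state.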